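Study notes on one step, to reread later: `COC(=O)[C:6]1=[CH:5][C@H:4]2C[C@@H](c3ncco3)[C@@H:3]1[O:8][C:2]2=O>>COC(=O)[C:6]1=[CH:3][C@H](c2ncco2)C[CH:4]=[CH:5]1.O=[C:2]=[O:8]`.

The first thing on seeing these structures: the forecaster thought that the bridge of C2 and O8 would leave as carbon dioxide. As drawn, from left to right, this step is a retro-Diels-Alder loss of carbon dioxide from the bicyclic adduct of a 2-pyrone and an alkene.

Here is what I can read off the drawing myself. The reactant holds a six-membered carbocycle, spanned by a bridge of one oxygen and one carbonyl carbon. C6 bears the ester group, and C5 is its partner in the ring alkene. C3 is joined to C6 and to O8. C4 is joined to C5 and to C2. The bonds C4-C2 and C3-O8 break. C5-C6 drops to a single bond, while C4-C5 and C6-C3 each rise to a double bond. O8-C2 rises to a double bond in carbon dioxide. What stays behind is a cyclohexadiene carrying the ester group and the five-membered ring of nitrogen and oxygen.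

Now the forecaster's reasoning on the two breaking bonds. The forecaster expected C3-O8 to stretch further than C4-C2. It reasoned that positive character at C3 would spread into the neighbouring alkene as that bond stretched. It also reasoned that the carbonyl already on C2 would stabilise the leaving oxygen. The forecaster assumed that cleavage of the carbon-carbon bond would pay off only once the carbon dioxide fragment was nearly formed. Both distances should lie well beyond their reactant values, and neither bond should be fully separated at the transition state. It concluded that both bonds would be comparably stretched, and it expected a central transition state. For the barrier, the forecaster judged that the ester group on the forming diene would lower it somewhat. It reasoned that releasing a small gas molecule should trim the free energy barrier further.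

Now the calculation, with distances at the start. Take the carbon-carbon bond. The path begins at a C4-C2 distance of 1.53 Å at the reactant end of the path and runs to a C4-C2 distance of 1.83 Å at the transition state. The forecast of 2.10 Å for C4-C2 is 0.27 Å longer than the calculated value.

Over to the carbon-oxygen bond: the path begins at a C3-O8 distance of 1.44 Å at the reactant end of the path and runs to a C3-O8 distance of 2.14 Å at the transition state. The forecast of 2.25 Å for C3-O8 is 0.11 Å longer than the calculated value and counts as a hit.

Bond orders next. The bond orders are of Wiberg's kind, in the IAO basis and the charges are IAO charges, at B3LYP-D3(BJ)/def2-SVP. The breaking pair shows C4-C2 with a bond order of 0.54 at the transition state beside C3-O8 with a bond order of 0.28. Inside the ring the optimised structure has C4-C5 with a bond order of 1.31, C6-C3 with a bond order of 1.39 and C5-C6 with a bond order of 1.37. The leaving fragment has O8-C2 with a bond order of 1.52.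

So how far along is the saddle point? C4-C2 stands at 42% of its change in bond order, and C3-O8 stands at 69% of its change in bond order. That puts C3-O8 further ahead of C4-C2 than the forecast of comparably stretched bonds suggested. The two breaking bonds have made 55% of their change in bond order on average. The blind forecast that the transition state would be central holds: the saddle point is central.

Energies close these notes. What follows is free energy (harmonic, 1 M) at ωB97M-V/def2-TZVP on geometries from B3LYP-D3(BJ)/def2-SVP in the gas phase wherever nothing else is named, with each barrier counted from the minimum at the reactant end of the path. Across the whole step the calculation gives a -10.2 kcal/mol reaction energy in free energy (harmonic, 1 M) between the minima at the two ends of the path at ωB97M-V/def2-TZVP//B3LYP-D3(BJ)/def2-SVP in the gas phase. The climb on the way there comes out as a barrier of 37.4 kcal/mol in free energy (harmonic, 1 M) above the minimum at the reactant end of the path at ωB97M-V/def2-TZVP//B3LYP-D3(BJ)/def2-SVP in the gas phase. The blind forecast of 29.0 kcal/mol for the barrier in free energy (harmonic, 1 M) above the minimum at the reactant end of the path at ωB97M-V/def2-TZVP//B3LYP-D3(BJ)/def2-SVP in the gas phase lies 8.4 kcal/mol under the calculated value.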